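What can anybody know of this step before a single number exists? The forecaster saw the drawn structures and the bonds that change, and it saw no number of the calculation. No energy, no distance and no charge were in front of it. The reaction as drawn is `[CH:4]#[N+:5][CH2-:8].C[C:9]#[C:6]c1cccc(C(F)(F)F)c1>>C[C:9]1=[C:6](c2cccc(C(F)(F)F)c2)[CH2:8][N:5]=[CH:4]1`. The step drawn here, read from left to right, is a 1,3-dipolar cycloaddition of a nitrile ylide to an alkyne. Partner A is `[CH:4]#[N+:5][CH2-:8]`, which bears C4, N5 and C8, and partner B is `C[C:9]#[C:6]c1cccc(C(F)(F)F)c1`, which bears C6 and C9.

What do the drawings themselves settle? In partner A, N5 carries a formal positive charge and stands between two carbons. C4 is a methine carbon joined to N5 by a triple bond, and C8 is a methylene carbon with a formal negative charge. In partner B, a triple bond joins C9 and C6. C9 bears a methyl group, and C6 bears an aryl ring with a trifluoromethyl group on it. Two new bonds form, C4-C9 and C8-C6. The product holds a five-membered ring with one nitrogen in it.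

What lies beyond the drawing has to be reasoned out, and the reasoning here was the forecaster's. The forecaster reasoned that partner A would donate electrons into partner B. It thought, probably mistakenly, that C8 would be the strongly nucleophilic end and that C6 would be the more electrophilic alkyne carbon; those roles more likely belong to C4 and C9. The forecaster assumed that the aryl ring would polarize the triple bond toward C6, but a pull of electrons that way would probably make C9, not C6, the electrophilic carbon. On the forecaster's premises, C4 should then pair with C9 in a looser contact, so C8-C6 would be the shorter of the two distances at the saddle point. The forecaster judged that a reactive dipole and an activated alkyne should give a low barrier. It expected the ring closure to push the saddle point toward the reactant side, and it concluded that the transition state would be early.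

Each of these claims needs a number, and each number needs a reference. Unless something else is named, an energy here is an electronic energy with zero-point energy at ωB97M-V/def2-TZVP on geometries from B3LYP-D3(BJ)/def2-SVP in the gas phase, and a barrier is counted from the complex of the two partners.

What separates the two ends of the step? The calculation gives a -83.8 kcal/mol reaction energy in electronic energy with zero-point energy between the minima at the two ends of the path at ωB97M-V/def2-TZVP//B3LYP-D3(BJ)/def2-SVP in the gas phase.

And the climb itself? Here the computed path has a barrier in electronic energy with zero-point energy above the complex of the two partners at ωB97M-V/def2-TZVP//B3LYP-D3(BJ)/def2-SVP in the gas phase that comes to 14.1 kcal/mol. The blind forecast of 7.0 kcal/mol for the barrier in electronic energy with zero-point energy above the complex of the two partners at ωB97M-V/def2-TZVP//B3LYP-D3(BJ)/def2-SVP in the gas phase came out 7.1 kcal/mol too low.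

Is the saddle point a true one, and what moves in it? The optimised structure has a single imaginary frequency of 396i cm-1. Of the stretching of the two forming bonds in the imaginary mode, C4-C9 makes up 61%.

Now the distances, one bond at a time. The optimised saddle point has a C4-C9 distance of 2.33 Å at the transition state. The forecast of 2.55 Å for C4-C9 came out 0.22 Å too long.

The second forming bond comes next, and for it the structure has a C8-C6 distance of 2.54 Å. The forecast of 2.22 Å for C8-C6 came out 0.32 Å too short.

For scale, the product has a C4-C9 distance of 1.47 Å at the product end of the path and a C8-C6 distance of 1.51 Å.

Distances alone leave open how much bonding has arrived, so a further measure has to be defined. By bond order is meant the Wiberg bond order in the IAO basis, by charge the IAO charge, at B3LYP-D3(BJ)/def2-SVP. The saddle point carries C4-C9 with a bond order of 0.25 at the transition state and C8-C6 with a bond order of 0.18. Two of the bonds present from the start appear there as well, with C9-C6 with a bond order of 2.50 and N5-C8 with a bond order of 1.50.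

How far along the step does that place the saddle point? The two forming bonds have made 20% of their change in bond order on average. The blind forecast that the transition state would be early holds: this is an early transition state.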